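`C[C:5](=[O:6])/[C:7](N)=[CH:8]/O`

The step makes one new bond, C8-O6, and breaks none. In the reactant `C[C:5](=[O:6])/[C:7](N)=[CH:8]/O` the carbonyl oxygen O6 is doubly bonded to C5, C5 is singly bonded to C7, and C7 is doubly bonded to C8, the carbon that bears a hydroxyl group. When C8-O6 forms, C5-O6 drops to a single bond, C5-C7 rises to a double bond, and C7-C8 drops to a single bond. The product `C[C:5]1=[C:7](N)[C@H:8](O)[O:6]1` therefore holds O6, C5, C7 and C8 in one ring, with the methyl group on C5, the amino group on C7 and the hydroxyl group on C8. At the saddle point the reacting atoms form a ring of four atoms.

The saddle point and the minima on both sides of it were optimised at B3LYP-D3(BJ)/def2-SVP; each further level is a single point on those structures. Two questions are open. How high is the climb to this saddle point? And by how much does the number move when the level is exchanged while the structures stay as they are?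

A convention comes before any energy: what follows is electronic energy at B3LYP-D3(BJ)/def2-SVP in the gas phase wherever nothing else is named, with each barrier counted from the minimum at the reactant end of the path.

For the climb itself, the calculation gives a 44.5 kcal/mol barrier in electronic energy above the minimum at the reactant end of the path at B3LYP-D3(BJ)/def2-SVP in the gas phase. With the same functional and the same basis set, the dispersion term left out, the calculation gives a 43.8 kcal/mol barrier in electronic energy above the minimum at the reactant end of the path at B3LYP/def2-SVP//B3LYP-D3(BJ)/def2-SVP in the gas phase. With the other functional and its own basis set, the calculation gives a 44.2 kcal/mol barrier in electronic energy above the minimum at the reactant end of the path at M06-2X/def2-TZVP//B3LYP-D3(BJ)/def2-SVP in the gas phase.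

The reaction energies are taken in the same order of levels. At the level of the geometry the calculation gives a reaction energy of 33.3 kcal/mol in electronic energy between the minima at the two ends of the path at B3LYP-D3(BJ)/def2-SVP in the gas phase. Next comes a reaction energy of 32.1 kcal/mol in electronic energy between the minima at the two ends of the path at B3LYP/def2-SVP//B3LYP-D3(BJ)/def2-SVP in the gas phase. The third value from the calculation is a reaction energy of 27.8 kcal/mol in electronic energy between the minima at the two ends of the path at M06-2X/def2-TZVP//B3LYP-D3(BJ)/def2-SVP in the gas phase.

There remain the shifts of the barrier against the level of the geometry, for this one saddle point alone. According to the calculation, going from B3LYP-D3(BJ)/def2-SVP to B3LYP/def2-SVP//B3LYP-D3(BJ)/def2-SVP, in electronic energy in the gas phase, moves the barrier, counted from the minimum at the reactant end of the path, by 0.7 kcal/mol, which counts as about the same. Likewise, going from B3LYP-D3(BJ)/def2-SVP to M06-2X/def2-TZVP//B3LYP-D3(BJ)/def2-SVP, in electronic energy in the gas phase, moves the barrier, counted from the minimum at the reactant end of the path, by 0.3 kcal/mol, which counts as about the same.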